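The question: how far along its path does the saddle point of the step `C[C@H:1]1[CH:2]=[C:8](c2cccc(C#N)c2)[CH2:7][S:9]1(=O)=O>>C/[CH:1]=[CH:2]\[C:8](c1cccc(C#N)c1)=[CH2:7].O=[S:9]=O` lie, and where does that stand among the steps of its class?

Two bonds have to be broken, C1-S9 and C7-S9, and no bond is made between atoms that are unlinked in the reactant. Three other bonds change their order: C1-C2 rises to a double bond, C8-C7 rises to a double bond, and C2-C8 drops to a single bond. As drawn, from left to right, this step is a cheletropic loss of sulfur dioxide from a 3-sulfolene to a diene.

The reactant `C[C@H:1]1[CH:2]=[C:8](c2cccc(C#N)c2)[CH2:7][S:9]1(=O)=O` is a five-membered ring of S9, C1, C2, C8 and C7. S9 is a sulfonyl sulfur: it carries two doubly bonded oxygen atoms, and its other two bonds go to C1 and C7. C2 and C8 are joined by the one carbon-carbon double bond of the ring.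

The reacting atoms carry different groups. C1 bears a methyl group and one hydrogen, and it is a stereocentre with its configuration drawn. C7 is a methylene group with two hydrogens. C2 bears one hydrogen. C8 bears an aryl group, a phenyl ring with a cyano group in the meta position to the point of attachment. The two carbons bonded to S9 therefore differ as drawn: C1 has the methyl group, while C7 has hydrogens alone. The aryl group stands on the neighbour of C7, and C2 lies between that group's carbon and C1.

On the product side, S9 leaves with both of its oxygen atoms as sulfur dioxide, `O=[S:9]=O`. The carbons that remain form the diene `[CH2:7]=[C:8](/[CH:2]=[CH:1]\C)c1cccc(C#N)c1`, a chain running C1, C2, C8, C7, with the methyl group on C1 and the aryl group on C8. C7 is now a terminal methylene carbon, and C1 is a doubly bonded carbon in place of a stereocentre. The double bond between C1 and C2 is drawn cis, with the methyl group and C8 on the same side. Both breaking bonds belong to the one sulfur atom, so progress along this path is read at C1-S9 and C7-S9.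

Energies are electronic, at B3LYP-D3(BJ)/def2-SVP in the gas phase, counted from the minimum at the reactant end of the path; how far a bond has come means the share made of its change in Wiberg bond order between the path's two ends. The step has a barrier of 22.9 kcal/mol and a reaction energy of +1.4 kcal/mol. At the saddle point C1-S9 measures 2.50 Å (bond order 0.25) and C7-S9 measures 2.19 Å (bond order 0.41). On the mean the two breaking bonds have come 57% of their way at the saddle point; the 408 steps of its class computed alike show a median of 54%, eight of ten between 50% and 58%: this step lies at the upper edge of that span, within a point of its end. Cut in two at their median reaction energy, +1.1 kcal/mol, these steps stand so: the half with the lower reaction energies has its saddle points at a median of 54%, the other half at 55%: within a point of each other: in this class the two halves do not part; this step is of the half with the higher reaction energies. Its class beside two others computed alike, in the order of their median reaction energies; each gives that median and the median of how far the bonds have come at the saddle points: 65 steps of the kind a loss of carbon dioxide from a dioxazolone to an isocyanate (the Lossen type): -46.0 kcal/mol, 45%; 195 steps of the kind a rearrangement of an isocyanide to a nitrile: -19.3 kcal/mol, 61%; this step's own class, 408 steps: +1.1 kcal/mol, 54%. Eight of ten or more of the steps of this step's class keep within 4 points of its median; allow for as much on a next step of the class. With the geometries unchanged, a better level, ωB97M-V/def2-TZVP, gives this step a barrier of 37.2 kcal/mol and a reaction energy of +13.7 kcal/mol. At ωB97M-V/def2-TZVP the median reaction energy for this step's class would be about +14 kcal/mol in place of +1.1 kcal/mol.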